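The forecaster saw the structures, the bonds that change, the level and the medium, and saw no number from the calculation. The drawing is `C[CH:1]([O:9]C[C:5](N)=[CH2:3])[CH3:4]>>C[CH:1]=[CH2:4].N[C:5]1([CH3:3])C[O:9]1`. In the reactant, C1 carries a methyl group, the carbon C4 and the ether oxygen O9. From O9 a methylene leads to C5, which bears an amino group and a double bond to the end carbon C3. Two bonds break, C4-H4 and C1-O9, and two form, C3-H4 and C5-O9. Meanwhile C1-C4 rises to a double bond and C5-C3 drops to a single bond. One product is therefore a small alkene. The other is a three-membered ring of O9, C5 and the methylene carbon, with the amino group and a new methyl group on C5. At the transition state the reacting atoms form a ring of six atoms.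

The forecaster reasoned that ether fragmentations of this kind would need high temperatures. It reasoned that closing a three-membered ring in the same motion would add a further cost. The forecaster expected a barrier above that of the ordinary fragmentations. The forecaster thought that the step would trade an ordinary ether bond and a carbon-carbon double bond for a three-membered ring and an isolated alkene. It concluded that the products should lie clearly above the reactant and that the saddle point should be late. The forecaster pictured a product-like structure at the top, with C4-H4 clearly stretched and C5-O9 largely formed.

Now the calculation. What follows is electronic energy at ωB97M-V/def2-TZVP on geometries from B3LYP-D3(BJ)/def2-SVP in the gas phase wherever nothing else is named, with each barrier counted from the minimum at the reactant end of the path. The saddle point is a true one, with a single imaginary frequency of 1050i cm-1. For the whole step, the calculation has a reaction energy in electronic energy between the minima at the two ends of the path at ωB97M-V/def2-TZVP//B3LYP-D3(BJ)/def2-SVP in the gas phase that comes to 21.2 kcal/mol. The climb to the saddle point comes out as a barrier of 75.5 kcal/mol in electronic energy above the minimum at the reactant end of the path at ωB97M-V/def2-TZVP//B3LYP-D3(BJ)/def2-SVP in the gas phase. The blind forecast of 58.0 kcal/mol for the barrier in electronic energy above the minimum at the reactant end of the path at ωB97M-V/def2-TZVP//B3LYP-D3(BJ)/def2-SVP in the gas phase was 17.5 kcal/mol too low.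

Next, the geometry. The migrating hydrogen starts with C4-H4 measuring 1.10 Å at the reactant end of the path and reaches C4-H4 measuring 1.52 Å at the transition state. The forecast of 1.40 Å for C4-H4 was 0.12 Å too short. On its new carbon the hydrogen shows C3-H4 measuring 1.31 Å, on the way to C3-H4 measuring 1.10 Å at the product end of the path. The ether bond goes from C1-O9 measuring 1.43 Å at the reactant end of the path to C1-O9 measuring 2.05 Å at the transition state. The ring closure is the remaining distance, with C5-O9 measuring 2.25 Å and, in the finished ring, C5-O9 measuring 1.45 Å at the product end of the path. For this distance, the blind forecast of 1.92 Å for C5-O9 at the transition state was 0.33 Å too short. In the imaginary mode the hydrogen carries the motion: of the stretching of the four forming and breaking bonds in the imaginary mode, C4-H4 makes up 53%, and of the stretching of the four forming and breaking bonds in the imaginary mode, C3-H4 makes up 45%.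

How far has each bond come at the top? Here the charges are IAO charges and the bond orders are of Wiberg's kind, in the IAO basis, at B3LYP-D3(BJ)/def2-SVP. The two bonds that break appear as C4-H4 with a bond order of 0.33 at the transition state and C1-O9 with a bond order of 0.36. C4-H4 has made 65% of its change in bond order, and C1-O9 has made 62% of its change in bond order. Of the two that form, C3-H4 has made 56% of its change in bond order, and C5-O9 has made 17% of its change in bond order. The oxygen goes from O9 with a charge of -0.41 e at the reactant end of the path to O9 with a charge of -0.60 e at the transition state. Along the path the bonds change in one stage, and along the path C1-O9 changes before C5-O9. On average the four forming and breaking bonds stand at 50% of their change in bond order at the transition state. As for the look of the saddle point, the blind forecast that the transition state would be late does not hold: the saddle point is central.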